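Start with what is drawn. The reactant `O=C(C[CH3:6])[C:4]#[N:9]` is a ketone whose carbonyl carbon carries two groups: an ethyl chain that ends in the methyl carbon C6 with its hydrogen H6, and a cyano group made of C4 and N9. No group other than the neighbouring methylene sits on C6. N9 is the outer end of the cyano group and is bonded to C4 alone. The product `[O-]C1=[C+:4][NH:9][CH2:6]C1` is a five-membered ring, drawn with a negative oxygen on the old carbonyl carbon and a positive charge on C4. To get there C6-H6 breaks, N9-H6 forms and C6-N9 forms. The triple bond C4-N9 drops to a single bond in the drawing, as does the carbonyl double bond, while the bond from the old carbonyl carbon to C4 rises to a double bond.

What would one make of this from the drawings alone? The forecaster reasoned that the methyl carbon-hydrogen bond is strong and has nothing beside it to help. It judged the cyano nitrogen a poor base and a poor partner for a saturated carbon. The forecaster thought that the straight cyano group would have to bend hard to reach across the chain. A product with separated charges was expected to lie high above the reactant, so the saddle point should look like the product and the climb should be very costly. On sequence, the forecaster argued that the hydrogen is the lightest and most mobile atom and would go across first. Only then should the carbon it left swing in to bond to nitrogen. The forecaster concluded that hydrogen shift and ring closure would be separate phases over a single saddle point, that is, a path in two stages.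

Now to the computed path. Two conventions are needed to read it: barriers are counted from the minimum at the reactant end of the path; unless something else is named they are given in electronic energy, in the gas phase, at B3LYP-D3(BJ)/def2-SVP, and the charges are IAO charges and the bond orders are of Wiberg's kind, in the IAO basis.

The place to begin is the start of the stretch, with an eye on how H6 stands between C6 and N9. There, 2% into the stretch of the path in which the bonds change, the electronic energy at B3LYP-D3(BJ)/def2-SVP in the gas phase stands at 19.3 kcal/mol above the minimum at the reactant end of the path; N9-H6 is 1.77 Å long (bond order 0.07), C6-N9 is 2.66 Å long (0.03), C6-H6 is 1.10 Å long (0.89).

Next comes the top of the path. The calculation puts it at a barrier of 79.8 kcal/mol in electronic energy above the minimum at the reactant end of the path at B3LYP-D3(BJ)/def2-SVP in the gas phase. Single points on the same geometries yield a barrier of 87.9 kcal/mol in electronic energy above the minimum at the reactant end of the path at ωB97M-V/def2-TZVP//B3LYP-D3(BJ)/def2-SVP in the gas phase. On the height, the blind forecast of 85.0 kcal/mol for the barrier in electronic energy above the minimum at the reactant end of the path at B3LYP-D3(BJ)/def2-SVP in the gas phase came out 5.2 kcal/mol too high.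

Where on the path does that top lie? In terms of the stretch, the transition state comes at 50% of the stretch of the path in which the bonds change. The blind forecast that the transition state would be late holds: judged by how far the bond changes have come, the transition state is late.

How do the three bonds stand against each other at the top? There, C6-H6 and N9-H6 are about equally far along at the transition state, and C6-H6 is further along than C6-N9 at the transition state.

The ring bond is the one to watch beyond the saddle point, along with the distance of H6 from the carbon it has left. On the product side, 75% into the stretch of the path in which the bonds change, the electronic energy at B3LYP-D3(BJ)/def2-SVP in the gas phase stands at 56.0 kcal/mol above the minimum at the reactant end of the path; N9-H6 is 1.02 Å long (bond order 0.89), C6-N9 is 2.09 Å long (0.54), C6-H6 is 2.69 Å long (0.01).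

That leaves the timing of the whole path. For the hydrogen's old bond, C6-H6 is half changed at 31% of the stretch of the path in which the bonds change, and for the ring bond, C6-N9 is half changed at 64% of that stretch. As to sequence, the blind forecast that C6-H6 would change before C6-N9 along the path holds: along the path C6-H6 changes before C6-N9. Regarding the number of phases, the forecast that the path would run in two stages does not hold: along the path the bonds change in one stage.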